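The bonds to make and break, read off `[H]/N=[C:9](/[C:6]#[CH:2])[NH2:3]>>[H]/N=[c:9]1\[cH:2][c:6]1[NH2:3]`: N3-C6 forms, C9-C2 forms, C9-N3 breaks. So the amino nitrogen N3 leaves C9 and lands on C6. The other nitrogen stays on C9. I also note C6-C2: a triple bond as drawn on the left, a ring bond as drawn on the right. C9, C2 and C6 end up in a three-membered ring in the product. C2 keeps its hydrogen on both sides.

Now the path between them. At the saddle point the reacting atoms form a ring of four atoms. The saddle point and the minima on both sides were optimised at B3LYP-D3(BJ)/def2-SVP. Every other level is a single point on those geometries. How high is the barrier? How far does the number differ from level to level? And the reaction energy?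

I fix the convention now: unless something else is named, an energy here is an electronic energy at B3LYP-D3(BJ)/def2-SVP in the gas phase, and a barrier is counted from the minimum at the reactant end of the path. I take the shifts one level at a time and leave the barriers for later. I begin with the level that shares its basis set with the level of the geometry. Going from B3LYP-D3(BJ)/def2-SVP to B3LYP/def2-SVP//B3LYP-D3(BJ)/def2-SVP, in electronic energy in the gas phase, moves the barrier, counted from the minimum at the reactant end of the path, by 0.1 kcal/mol, which counts as about the same. Next I turn to the two levels that share a different basis set. Going from B3LYP-D3(BJ)/def2-SVP to M06-2X/def2-TZVP//B3LYP-D3(BJ)/def2-SVP, in electronic energy in the gas phase, raises the barrier, counted from the minimum at the reactant end of the path, by 3.9 kcal/mol. I commit to that and take the remaining level the same way. Going from B3LYP-D3(BJ)/def2-SVP to ωB97M-V/def2-TZVP//B3LYP-D3(BJ)/def2-SVP, in electronic energy in the gas phase, raises the barrier, counted from the minimum at the reactant end of the path, by 2.2 kcal/mol.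

Those were differences. Now I want the barriers themselves, in the same order of levels. The calculation starts me off with a 73.9 kcal/mol barrier in electronic energy above the minimum at the reactant end of the path at B3LYP-D3(BJ)/def2-SVP in the gas phase. Next comes a 74.0 kcal/mol barrier in electronic energy above the minimum at the reactant end of the path at B3LYP/def2-SVP//B3LYP-D3(BJ)/def2-SVP in the gas phase. Then I write down a 77.8 kcal/mol barrier in electronic energy above the minimum at the reactant end of the path at M06-2X/def2-TZVP//B3LYP-D3(BJ)/def2-SVP in the gas phase. The list closes with a 76.1 kcal/mol barrier in electronic energy above the minimum at the reactant end of the path at ωB97M-V/def2-TZVP//B3LYP-D3(BJ)/def2-SVP in the gas phase.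

That leaves the two ends of the path. How far apart do the reactant minimum and the product minimum lie? I keep the same order of levels here too. The starting value is a reaction energy of 8.0 kcal/mol in electronic energy between the minima at the two ends of the path at B3LYP-D3(BJ)/def2-SVP in the gas phase. Next comes a reaction energy of 7.9 kcal/mol in electronic energy between the minima at the two ends of the path at B3LYP/def2-SVP//B3LYP-D3(BJ)/def2-SVP in the gas phase. Then I write down a reaction energy of 7.4 kcal/mol in electronic energy between the minima at the two ends of the path at M06-2X/def2-TZVP//B3LYP-D3(BJ)/def2-SVP in the gas phase. The list closes with a reaction energy of 10.2 kcal/mol in electronic energy between the minima at the two ends of the path at ωB97M-V/def2-TZVP//B3LYP-D3(BJ)/def2-SVP in the gas phase.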